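Student: What happens to this four-membered ring, and what barrier does the step carry?

Tutor: Start with the groups in `C[C@H:4]1[S:3][CH:6]=[C:7]1C(F)F>>C/[CH:4]=[C:7](\C(F)F)[CH:6]=[S:3]`. C4 bears a methyl group and one hydrogen and is the stereocentre; it is bonded to S3 and to C7. C7 bears a difluoromethyl group, and C6 bears one hydrogen. The step drawn here, read from left to right, is a four-electron ring opening of a 2H-thiete. The reactant is a four-membered ring of S3, C4, C7 and C6, with its one double bond at C6-C7. S3-C4 breaks, and the ring is lost. C6-C7 drops to a single bond, while S3-C6 and C7-C4 each rise to a double bond. In the open-chain product C4 is no longer a stereocentre, and S3 is terminal, bound to C6 alone. Counted from the reactant at its lowest located minimum: electronic energies, gas phase, geometries from B3LYP-D3(BJ)/def2-SVP throughout. Between B3LYP/def2-SVP and B3LYP-D3(BJ)/def2-SVP this step's barrier moves by -0.2 kcal/mol: from 21.5 kcal/mol to 21.3 kcal/mol. In its class 106 steps are computed alike, median move +0.2 kcal/mol; between -0.5 kcal/mol and +0.7 kcal/mol fall eight of ten moves: this step lies inside that span. The class's median move is small, +0.2 kcal/mol, so it is the allowance that counts; the B3LYP-D3(BJ)/def2-SVP barrier of a next step computed alike is estimated from its B3LYP/def2-SVP barrier by adding the class's median, and 0.7 kcal/mol is the allowance: eight of ten or more of the steps counted came within the allowance. The bare distance between this step's two barriers is 0.2 kcal/mol; after the median is added the sum, 21.7 kcal/mol, stands 0.4 kcal/mol away, within the allowance; here the barrier at B3LYP/def2-SVP taken as it is lies nearer than the sum. This step belongs to the 106 steps counted.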